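I read the step as drawn: `C[C@H](c1ccc(O)cc1)[N@H+:7](CCCc1c(-c2cccc(Br)c2)[nH]c2ccccc12)[C@@:3](Oc1ccccc1)(OC(C)(C)C)[O-:6].[O:10]=[c:4]1[nH:2]cccc1>>c1(cccc(c1)Br)-c1[nH]c2c(cccc2)c1CCC[N:7]([C@@:3]([OH:6])(Oc1ccccc1)OC(C)(C)C)[C@@H](c1ccc(cc1)O)C.c1cc[c:4]([OH:10])[n:2]c1`.

The forecaster thought of charge at once. It reasoned that the alkoxide and ammonium centres would have only their mutual attraction to stabilise them in the gas phase. It expected the separated charges to be very unfavourable.

I pause on the drawing and commit to what it shows. N7 carries H7 and a positive charge. O6 carries a negative charge. Both are bonded to C3, which also bears a phenoxy group and a tert-butoxy group. In the pyridone, H2 sits on N2, and O10 is double-bonded to C4. Two bonds break: N7-H7 and N2-H2. Two bonds form: O6-H2 and H7-O10. In the products, O6 carries the former H2, O10 carries the former H7, and neither N7 nor N2 bears a hydrogen from this exchange.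

In kind, the step is a proton relay via 2-pyridone that turns a zwitterionic tetrahedral adduct into the neutral form.

Back to the forecaster. It reasoned that neutralising the charges should release a great deal of energy. It thought the ammonium proton would be acidic. It judged that the developing pyridonate oxygen would be a good acceptor. The forecaster concluded that little activation would be needed. It assumed that the main cost would be stretching the nitrogen-hydrogen bond and reorganising the partners. The forecaster pictured a transition state that would be reactant-like for H7. It expected N7-H7 to be only moderately stretched, while it expected H7-O10 to remain long.

Now I turn to the numbers.

OrbMol v2 (a neural network potential) yielded both geometries and energies. Numbers mean gas-phase electronic energy, measured from the reactant-side minimum; at the reactant end the molecules form one complex.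

I take the two sides of the step before anything else. The calculation assigns the step a reaction energy of 4.0 kcal/mol from one end of the path to the other, the products staying together as one complex. At this level the step runs uphill from complex to complex, so the guess of a large release of energy did not hold.

How high is the climb? The saddle point stands at a barrier of 8.3 kcal/mol. The blind guess of 3.0 kcal/mol for the barrier turned out 5.3 kcal/mol too low. Only one starting arrangement and conformer of the partners was followed.

On to the geometry, one hydrogen at a time. GFN2-xTB supplied the Wiberg bond orders.

I begin with H2. The reactant has N2-H2 at 1.05 Å at the reactant end of the path. The computed saddle point has an N2-H2 length of 1.58 Å in the transition state and an O6-H2 distance of 1.03 Å at the transition state. The product has O6-H2 at 1.00 Å at the product end of the path.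

What do the bond orders say about H2? The saddle point shows N2-H2 with a bond order of 0.16 at the saddle point and O6-H2 with a bond order of 0.70.

Two heavy-atom bonds belong here too. I note C3-O6 with a bond order of 1.06 and O10-C4 with a bond order of 1.28.

Now H7. Its two bonds at the saddle point come out as N7-H7 with a bond order of 0.48 and H7-O10 with a bond order of 0.40.

I go to the lengths of H7, nitrogen side at the head. The reactant has N7-H7 of length 1.04 Å at the path's reactant end. The saddle point has N7-H7 measuring 1.25 Å at the transition state. The forecast of 1.18 Å for N7-H7 came out 0.07 Å too short.

Last comes the oxygen side. The product has H7-O10 measuring 1.00 Å at the product end. The saddle point has H7-O10 at 1.27 Å at the transition state. The guess of 1.38 Å for H7-O10 proved 0.11 Å too long. The potential approximates ωB97M-V with def2-TZVPD. To match DFT on steps of this kind, the energy of the saddle point was lowered by three tenths of a kcal/mol. The electronic energies contain no zero-point energy, and a hydrogen moves in this step.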